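Looking at `C=[CH:1][N+:5](C)(C#N)[O-:9]` on the board, the forecaster thought at once of a shift of the vinyl carbon from nitrogen to oxygen. Let us follow that thought before we touch any number.

What we can read off the drawing is plain enough. N5 carries a formal positive charge and four substituents: the vinyl carbon C1, a methyl group, a cyano group and O9, which carries the formal negative charge. In the product `C=[CH:1][O:9][N:5](C)C#N` the vinyl carbon sits on oxygen and both formal charges are gone. N5-C1 breaks, C1-O9 forms, and the reacting atoms C1, N5 and O9 make up a ring of three atoms at the saddle point.

The forecaster reasoned that the cyano group should make the cationic nitrogen of the reactant uncomfortable, and that it should steady the neutral nitrogen of the product. It reasoned that giving up a charge-separated species for a neutral one should release energy. The forecaster argued that the vinyl pi system could take up electron density at C1 during the shift, which should ease the migration. It also thought that a shift through three centres would be awkward in orbital terms, so the climb was expected to remain a demanding one. For the geometry, the forecaster pictured a bridging carbon, with the breaking bond expected to be moderately stretched and the forming bond expected to be still long. On the position of the saddle point, the forecaster judged that the energy release should pull it toward the reactant, while the bridging arrangement should force both bonds to be partly made, so it guessed a central transition state.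

Now we go to the calculation, geometry first. As for the course of the path, the path runs in one stage. We start with the bond to nitrogen, where the optimised structures have N5-C1 at 1.49 Å at the reactant end of the path and N5-C1 at 1.60 Å at the transition state. The forecast of 1.75 Å for N5-C1 came out 0.15 Å too long, which counts as a hit. Next we turn to the bond to oxygen, and here we find C1-O9 at 1.74 Å, against C1-O9 at 1.38 Å at the product end of the path. For this distance, the blind forecast of 1.95 Å for C1-O9 at the transition state came out 0.21 Å too long.

Lengths are one measure of where we stand on the path, and bond orders are another. A word on definitions: bond orders are Wiberg bond orders in the IAO basis and charges are IAO charges, at B3LYP-D3(BJ)/def2-SVP. The saddle point shows an N5-C1 bond order of 0.65 at the transition state and a C1-O9 bond order of 0.44. Put as progress, N5-C1 stands at 28% of its change in bond order, and C1-O9 stands at 38% of its change in bond order. On average the two forming and breaking bonds stand at 33% of their change in bond order, and the calculation attaches a synchronicity of 0.85 at the transition state. On where the saddle point lies along the path, the blind forecast that the transition state would be central does not hold: the transition state is early.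

The charges can be followed atom by atom across the same stretch. N5 goes from 0.28 e on N5 at the reactant end of the path to 0.14 e on N5 at the transition state. For O9 we write -0.64 e on O9 at the reactant end of the path and -0.46 e on O9 at the transition state. C1 has -0.04 e on C1 at the reactant end of the path and 0.10 e on C1 at the transition state.

That leaves the energies, and we fix the convention before writing any: barriers are counted from the minimum at the reactant end of the path; unless something else is named they are given in electronic energy, in the gas phase, at ωB97M-V/def2-TZVP//B3LYP-D3(BJ)/def2-SVP. Across the whole step we get a reaction energy of -34.2 kcal/mol in electronic energy between the minima at the two ends of the path at ωB97M-V/def2-TZVP//B3LYP-D3(BJ)/def2-SVP in the gas phase. How high is the climb? The level of the geometry itself yields a barrier in electronic energy above the minimum at the reactant end of the path at B3LYP-D3(BJ)/def2-SVP in the gas phase that comes to 24.9 kcal/mol. A second functional on the same structures returns a barrier in electronic energy above the minimum at the reactant end of the path at M06-2X/def2-TZVP//B3LYP-D3(BJ)/def2-SVP in the gas phase that comes to 27.5 kcal/mol. Our reference value is a barrier in electronic energy above the minimum at the reactant end of the path at ωB97M-V/def2-TZVP//B3LYP-D3(BJ)/def2-SVP in the gas phase that comes to 27.2 kcal/mol. Against that number, the blind forecast of 31.0 kcal/mol for the barrier in electronic energy above the minimum at the reactant end of the path at ωB97M-V/def2-TZVP//B3LYP-D3(BJ)/def2-SVP in the gas phase came out 3.8 kcal/mol too high.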